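A: The phosphine with its three cyclohexyl rings, both carbonyl ligands and the long amide arm stay the same on both sides of this step. That arm ends in a six-membered ring fused to a five-membered ring, and an alkyne tail hangs from the five-membered ring. Here is the step: `[RhH:3]<-1(<-[CH:4](=[CH2:2]1)CN(C(=O)c1c(c2cnn(CCC#CC)c2nc1)N)C)(<-[C-]#[O+])(<-[P](C1CCCCC1)(C1CCCCC1)C1CCCCC1)<-[C-:5]#[O+]>>[Rh:3](<-[P](C1CCCCC1)(C1CCCCC1)C1CCCCC1)([C@@H:4](CN(C(c1cnc2c(cnn2CCC#CC)c1N)=O)C)[CH3:2])(<-[C-]#[O+])<-[C-:5]#[O+]`

B: What changes across it?

A: As drawn, C2-H3 forms, and Rh3-H3 and Rh3-C2 break. In kind, the step is an insertion of an alkene into a rhodium-hydrogen bond that gives the branched alkyl.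

B: What does the metal hold?

A: At the start Rh3 holds tricyclohexylphosphine and two carbon monoxide ligands. H3 and the alkene fill the remaining sites, with C2 as its bare terminal carbon and C4 as the inner carbon carrying the amide arm. At the end Rh3 keeps the phosphine, both carbonyl ligands and C4, and C2 has become a methyl group.

B: Where do the structures come from?

A: The origin of energies and geometries is a neural network potential, OrbMol v2. One arrangement of the ligands was computed. This is a single step of the cycle, from a complex treated as formed.

B: The forecaster saw a note on the starting form, the drawing and the kind of step, and no number. It took the metal for crowded and saturated, with H3 roughly perpendicular to the plane of the alkene, and reasoned that the alkene had to turn before C2 could reach H3. That turn cost part of the barrier, it judged, because it weakened the electron flow from the metal that the carbonyl ligands also compete for. It counted on the electron-rich phosphine to make H3 readier to move, yet feared the bulk of that phosphine beside C4, which carries the amide arm. H3 was going to the less hindered carbon, but it still charged a little for the crowding around C4 against the linear route, and settled on a moderate barrier. For the product it weighed the new bonds against the lost metal-hydrogen bond and alkene hold, allowed a weak contact from the new methyl group at the open site, and judged the step about even, perhaps a little uphill. It placed the saddle early to central, with Rh3-H3 stretched only a little and H3 still far from C2.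

A: At the start the alkene lies across the line from Rh3 to H3, so its turn is part of the climb.

B: How does H3 travel?

A: Rh3-H3 goes from 1.56 Å in the first minimum to 1.62 Å in the transition structure. On Rh3-H3 at the transition state the forecaster said 1.65 Å, which is 0.03 Å too long. At the transition state C2-H3 is 1.59 Å, in the second minimum 1.09 Å. The forecast of 1.70 Å for C2-H3 at the saddle lay 0.11 Å too long.

B: And the atoms around it?

A: Rh3-C2 is 2.26 Å in the transition state, and at the saddle point Rh3-C4 reads 2.17 Å. C4-C2 is 1.39 Å in the first minimum, 1.42 Å in the transition structure and 1.53 Å in the second minimum. At the transition state the angle C4-Rh3-H3 comes to 77°, and the angle Rh3-H3-C2 measures 90° at the transition state. C5 is the carbon of one carbonyl ligand on Rh3. In the first minimum Rh3-C5 is 1.92 Å, at the transition state 1.97 Å, in the second minimum 1.88 Å.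

B: What of the energies?

A: OrbMol v2 approximates ωB97M-V/def2-TZVPD; a small network taught at that level on similar steps corrected its electronic energies. The electronic energies hold no zero-point energy, and a hydrogen moves in this step. Energies are gas-phase electronic energy, measured from the first minimum. The computation yields a climb of 13.7 kcal/mol to the saddle point. The path started from one starting conformer. For the barrier the forecast came to 12.5 kcal/mol, 1.2 kcal/mol too low. The step ends 4.4 kcal/mol below its start. On end minus start the forecaster offered 1.5 kcal/mol, which is 5.9 kcal/mol too high.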